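Start with what you can read off the drawing: `c1ccc([N+:7](=[CH2:4])[O-:9])cc1.CC(=O)N[CH:1]=[CH2:6]>>CC(=O)N[C@@H:1]1[O:9][N:7](c2ccccc2)[CH2:4][CH2:6]1`. Which groups sit on the reacting atoms? In one molecule N7 carries a phenyl ring and a formal positive charge, O9 beside it carries a formal negative charge, and C4 is a methylene end joined to N7 by a double bond. In the other molecule C1 bears the acetamido group through that group's nitrogen, and C6 is the methylene end of the double bond. The step drawn here, read from left to right, is a 1,3-dipolar cycloaddition of a nitrone to an alkene.

What has to change? Two bonds form, C4-C6 and O9-C1, and you can trace the ring they close: C1, O9, N7, C4, C6. C4-N7 drops to a single bond, and so does C6-C1. The phenyl ring stays on N7, the acetamido group stays on C1, and the formal charges are gone from the product.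

The drawing leaves two questions open. How high is the barrier for this step? And how far does that number differ from one level of theory to another?

Where do the structures come from? The saddle point, which has the endo shape, and the minima on both sides were optimised at B3LYP-D3(BJ)/def2-SVP, and each other level you meet today is a single point on those geometries. Here the level is B3LYP-D3(BJ)/def2-SVP in the gas phase, energies are told in electronic energy and a barrier is measured from the separated molecules, save where something else is named. So what comes out at the geometry's own level? The calculation finds a barrier that comes to 0.4 kcal/mol in electronic energy above the separated molecules at B3LYP-D3(BJ)/def2-SVP in the gas phase. For the whole step you have a reaction energy that comes to -37.9 kcal/mol in electronic energy between the separate, relaxed molecules of the two sides at B3LYP-D3(BJ)/def2-SVP in the gas phase.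

What else is there to read at this same saddle point? You also meet a barrier that comes to 13.8 kcal/mol in electronic energy above the complex of the two partners at B3LYP-D3(BJ)/def2-SVP in the gas phase. Counted from the complex of the two partners the barrier in electronic energy at B3LYP-D3(BJ)/def2-SVP in the gas phase is 13.4 kcal/mol higher than counted from the separated molecules. One caution: in a basis of this size each partner borrows the other's basis functions once the two are close, which lowers the complex and the transition state by a few kcal/mol against the separated molecules (basis-set superposition).

Now turn to the single points, one name after another. Take B3LYP/6-31G(d), whose name opens like that of the geometry's level. Here you have a barrier that comes to 12.3 kcal/mol in electronic energy above the separated molecules at B3LYP/6-31G(d)//B3LYP-D3(BJ)/def2-SVP in the gas phase. For the whole step this level has a reaction energy that comes to -28.2 kcal/mol in electronic energy between the separate, relaxed molecules of the two sides at B3LYP/6-31G(d)//B3LYP-D3(BJ)/def2-SVP in the gas phase. From B3LYP-D3(BJ)/def2-SVP to B3LYP/6-31G(d)//B3LYP-D3(BJ)/def2-SVP the barrier, counted from the separated molecules, rises by 11.9 kcal/mol; both barriers are in electronic energy in the gas phase.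

What about the remaining name, ωB97M-V/def2-TZVP? You read off a barrier that comes to 8.2 kcal/mol in electronic energy above the separated molecules at ωB97M-V/def2-TZVP//B3LYP-D3(BJ)/def2-SVP in the gas phase. The whole step stands at a reaction energy that comes to -40.0 kcal/mol in electronic energy between the separate, relaxed molecules of the two sides at ωB97M-V/def2-TZVP//B3LYP-D3(BJ)/def2-SVP in the gas phase. From B3LYP-D3(BJ)/def2-SVP to ωB97M-V/def2-TZVP//B3LYP-D3(BJ)/def2-SVP the barrier, counted from the separated molecules, rises by 7.8 kcal/mol; both barriers are in electronic energy in the gas phase.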